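The same thing happens in both reactions: an acetyl group moves along a short unsaturated chain, from oxygen to nitrogen. With the 3-chlorophenyl group on nitrogen, the reaction is drawn as `C[C:9](=O)[O:6]/[CH:2]=[CH:1]\[CH:5]=[N:7]\c1cccc(Cl)c1>>C[C:9](=O)[N:7](c1cccc(Cl)c1)/[CH:5]=[CH:1]\[CH:2]=[O:6]`.

The acetyl carbon C9 starts on O6. O6 sits on C2, C2 is double-bonded to C1, C1 is joined to C5, and C5 is double-bonded to N7. N7-C9 forms and O6-C9 breaks. Along the chain, C5-C1 rises to a double bond and C2-O6 rises to a double bond, while N7-C5 drops to a single bond and C1-C2 drops to a single bond. This chain from O6 to N7 is identical in the two reactions.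

What differs? One group does, the one on N7. The 3-chlorophenyl member carries a chlorine-bearing benzene ring there. The other reactant is `CC(=O)O/C=C\C=N\C[Si](C)(C)C`, the (trimethylsilyl)methyl member. The change sits directly on an atom that gains a bond.

How high is the barrier in each member? The level is ωB97M-V/def2-TZVP//B3LYP-D3(BJ)/def2-SVP in the gas phase and the energies are given in electronic energy, unless something else is named; a barrier is counted from the reactant at its lowest located minimum. From the 3-chlorophenyl member to the (trimethylsilyl)methyl member the barrier in electronic energy above the reactant at its lowest located minimum at ωB97M-V/def2-TZVP//B3LYP-D3(BJ)/def2-SVP in the gas phase goes down by 6.1 kcal/mol, from 16.2 kcal/mol to 10.1 kcal/mol.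

What do the two transition states look like? Bond orders now come into the account, and bond orders are Wiberg bond orders in the IAO basis, at B3LYP-D3(BJ)/def2-SVP. The group stands on N7. The next bond to ask about is N7-C9, the new bond at that atom. The two members are about the same in the N7-C9 distance and the share of its change in bond order that N7-C9 has made, all at the transition state.

The bond that breaks is O6-C9, at the other end of the chain from the group. How long is it in each transition state? O6-C9 at the transition state of the 3-chlorophenyl member, 1.61 Å, is longer than that bond at the transition state of the (trimethylsilyl)methyl member, 1.53 Å. How far has it changed? The share of its change in bond order that O6-C9 has made at the transition state of the 3-chlorophenyl member, 37%, is larger than that at the transition state of the (trimethylsilyl)methyl member, 29%.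

Where does each reaction end? The products are `C[C:9](=O)[N:7](/[CH:5]=[CH:1]\[CH:2]=[O:6])c1cccc(Cl)c1` and `C[C:9](=O)[N:7](/[CH:5]=[CH:1]\[CH:2]=[O:6])C[Si](C)(C)C`, each with the acetyl group on N7 and a carbon-oxygen double bond at C2. The reaction energy in electronic energy between the separate, relaxed molecules of the two sides at ωB97M-V/def2-TZVP//B3LYP-D3(BJ)/def2-SVP in the gas phase for the 3-chlorophenyl member, -0.6 kcal/mol, is higher than that for the (trimethylsilyl)methyl member, -7.2 kcal/mol.

The pair of barriers has one more reading. The barrier in electronic energy above the reactant at its lowest located minimum at B3LYP-D3(BJ)/def2-SVP in the gas phase for the (trimethylsilyl)methyl member, 7.9 kcal/mol, is lower than that for the 3-chlorophenyl member, 13.4 kcal/mol.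

Does the O6-C9 distance at the transition state go along with the barrier here?

In this pair the lower barrier in electronic energy above the reactant at its lowest located minimum at ωB97M-V/def2-TZVP//B3LYP-D3(BJ)/def2-SVP in the gas phase goes with the shorter O6-C9 distance at the transition state.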